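Question: how high is the barrier of the step `COc1cccc([N+:6]([CH-:1][C:5](C)=[CH2:4])=[CH2:2])c1>>COc1cccc([N:6]2[CH:1]=[C:5](C)[CH2:4][CH2:2]2)c1`, given that one and the same saddle point can be quoted as several numbers?

C2-C4 forms, joining the methylene end on N6 to the methylene end on C5, and as drawn no bond breaks. C1-C5 rises to a double bond, N6-C2 drops to a single bond, and C5-C4 drops to a single bond. The reactant carries a formal positive charge on N6 and a formal negative charge on C1. The product carries no formal charge and holds a five-membered ring.

As drawn, from left to right, this step is a 1,5-electrocyclisation of a C-vinyl azomethine ylide.

Three questions are open. How high does the saddle point lie? How does that figure shift from one kind of energy to the next? From where is the count taken?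

Energies are given in electronic energy at ωB97M-V/def2-TZVP//B3LYP-D3(BJ)/def2-SVP in the gas phase, unless something else is named, and a barrier is counted from the reactant at its lowest located minimum.

On that footing the calculation finds an 8.2 kcal/mol barrier in electronic energy above the reactant at its lowest located minimum at ωB97M-V/def2-TZVP//B3LYP-D3(BJ)/def2-SVP in the gas phase. Zero-point energy comes next, and with it the step has an 8.1 kcal/mol barrier in electronic energy with zero-point energy above the reactant at its lowest located minimum at ωB97M-V/def2-TZVP//B3LYP-D3(BJ)/def2-SVP in the gas phase. Enthalpy brings a 7.5 kcal/mol barrier in enthalpy above the reactant at its lowest located minimum at ωB97M-V/def2-TZVP//B3LYP-D3(BJ)/def2-SVP in the gas phase.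

The free energy of activation is the difference in free energy between the saddle point and the reactant, and it is the quantity that enters a rate expression. For this step the harmonic treatment gives an 8.9 kcal/mol barrier in free energy (harmonic, 1 atm) above the reactant at its lowest located minimum at ωB97M-V/def2-TZVP//B3LYP-D3(BJ)/def2-SVP in the gas phase. In the calculation, going from electronic energy to free energy (harmonic, 1 atm) at B3LYP-D3(BJ)/def2-SVP in the gas phase moves the barrier, counted from the reactant at its lowest located minimum, by 0.7 kcal/mol, which counts as about the same. The treatment of low modes is the next setting, and here the step shows an 8.7 kcal/mol barrier in free energy (low modes after Grimme, 1 atm) above the reactant at its lowest located minimum at ωB97M-V/def2-TZVP//B3LYP-D3(BJ)/def2-SVP in the gas phase.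

The standard state is the final setting to change. With harmonic modes it yields an 8.9 kcal/mol barrier in free energy (harmonic, 1 M) above the reactant at its lowest located minimum at ωB97M-V/def2-TZVP//B3LYP-D3(BJ)/def2-SVP in the gas phase. With the low modes after Grimme it yields an 8.7 kcal/mol barrier in free energy (low modes after Grimme, 1 M) above the reactant at its lowest located minimum at ωB97M-V/def2-TZVP//B3LYP-D3(BJ)/def2-SVP in the gas phase.

So far the count began at the reactant at its lowest located minimum. The minimum at the reactant end of the path is a starting point of its own, and from it the calculation reports an 8.2 kcal/mol barrier in electronic energy above the minimum at the reactant end of the path at ωB97M-V/def2-TZVP//B3LYP-D3(BJ)/def2-SVP in the gas phase.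

Where does the step lead?

The step has a reaction energy of -45.8 kcal/mol in electronic energy between the minima at the two ends of the path at B3LYP-D3(BJ)/def2-SVP in the gas phase.

The step shows a reaction energy of -50.0 kcal/mol in electronic energy between the minima at the two ends of the path at ωB97M-V/def2-TZVP//B3LYP-D3(BJ)/def2-SVP in the gas phase.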